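Pair to keep straight: `C[Si](C)(C)C[C@H:9](C)[C:7](=O)[CH:1]=[N+:4]=[N-:8]>>C[Si](C)(C)C[C@H:9](C)[CH:1]=[C:7]=O.[N:4]#[N:8]` and `C[C@@H:9](C1OCCO1)[C:7](=O)[CH:1]=[N+:4]=[N-:8]>>C[C@@H:9](C1OCCO1)[CH:1]=[C:7]=O.[N:4]#[N:8]`.

One class holds both reactions shown: taken from left to right as drawn, either one is a Wolff rearrangement.

Single change between the two: the group on C9. The (trimethylsilyl)methyl member has a methylene carbon on C9, and that carbon carries a silicon atom with three methyl groups. The 1,3-dioxolan-2-yl member has a five-membered ring on C9, joined through the ring carbon that stands between the two oxygens.

Left-hand side of each member: one molecule, a diazo ketone, in which the carbonyl carbon C7 is bonded to C9 and to C1, and C1 carries the diazo unit N4 and N8. Right-hand side of each member: two molecules, a ketene and dinitrogen, the latter made of N4 and N8.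

Bonds, the same for both members: C9-C1 forms, C9-C7 breaks, C1-N4 breaks. C7-C1 rises to a double bond. N4-N8 is drawn double on the left-hand side and triple on the right-hand side.

Where the group sits: directly on C9, an atom whose bonds change, on both sides. On the left-hand side C9 is bonded to C7; on the right-hand side it is bonded to C1, the ketene carbon that carries hydrogen.

Which member has the lower, that is the more negative, reaction energy is said only for differences above 1.0 kcal/mol; only the medium changes; the reaction energies stay electronic and at B3LYP-D3(BJ)/def2-SVP; right-hand side less left-hand side, taken between the separate, relaxed molecules of the two sides: that is either member's reaction energy; the four numbers rest on the structures optimised in the gas phase.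

In the gas phase, -20.8 kcal/mol is computed as the reaction energy of the (trimethylsilyl)methyl member, -23.1 kcal/mol as that of the 1,3-dioxolan-2-yl member, so that the 1,3-dioxolan-2-yl member lies 2.3 kcal/mol lower.

The (trimethylsilyl)methyl member's reaction energy in a conductor-like polarizable continuum model of toluene amounts to -19.3 kcal/mol, the 1,3-dioxolan-2-yl member's to -21.7 kcal/mol: a difference of 2.4 kcal/mol, and the 1,3-dioxolan-2-yl member lies lower.

The difference, the 1,3-dioxolan-2-yl member's reaction energy less the (trimethylsilyl)methyl member's, is itself a reaction energy: that of a formal exchange, the 1,3-dioxolan-2-yl member's reaction run forwards and the (trimethylsilyl)methyl member's run backwards.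

Between the gas phase and the conductor-like model of toluene the shifts in reaction energy are +1.5 kcal/mol for the (trimethylsilyl)methyl member, +1.4 kcal/mol for the 1,3-dioxolan-2-yl member; the difference reads -2.3 kcal/mol in the gas phase and -2.4 kcal/mol in the conductor-like model of toluene and so changes by 0.1 kcal/mol.

For this class the count runs over 135 pairs, which draw on 108 reactions: this change of medium shifts a reaction energy by 1.4 kcal/mol and the difference within a pair by 0.3 kcal/mol, median sizes; in eight pairs out of ten the difference changes by at most 0.6 kcal/mol; ranking is possible in the gas phase for 63 pairs: in the conductor-like model of toluene the ranking comes out the same in 58, opposite in none, too close to call in 5; the pairs counted for the class include this pair.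

If a pair is a new one of this class, take the difference in the conductor-like model of toluene to be its value in the gas phase: within 0.6 kcal/mol of that value eight times out of ten; in 58 of the 63 ranked pairs the lower member stays the same; single reaction energies are shifted at least twice as much, 1.4 kcal/mol against 0.3 kcal/mol in the median; agreement between the two settings is counted; the accuracy of the continuum model is a separate matter.

Held against that rule, this pair's difference changes by 0.1 kcal/mol, within the rule's 0.6 kcal/mol; the 1,3-dioxolan-2-yl member stays the lower member, in the gas phase and in the conductor-like model of toluene.

How often such an estimate holds was counted on some computed cases of the class; for further cases it may hold less often.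

B3LYP-D3(BJ)/def2-SVP puts the gas-phase reaction energies too high: on the same geometries ωB97M-V/def2-TZVP gives -32.3 kcal/mol for the (trimethylsilyl)methyl member and -35.0 kcal/mol for the 1,3-dioxolan-2-yl member.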